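I start with what the forecaster could see. It had the structures, the bonds that change, the level, the medium and the question. It had no number from the calculation. I put the same drawing in front of me: `CCC/[C:9]([CH:2]=[O:7])=[C:8](\C)[CH3:6]>>CCC/[C:9](=[CH:2]/[OH:7])[C:8](C)=[CH2:6]`.

I read it atom by atom. C9 carries the carbonyl carbon C2, and C2 carries O7. C9 is double-bonded to C8. C8 carries the methyl carbon C6, and C6 bears the named hydrogen H6. Now I walk along the chain from C6: C8, C9, C2, O7. H6 has to travel from one end of this chain to the other. H6-C6 breaks and H6-O7 forms. C6-C8 rises to a double bond, and C9-C2 rises to a double bond. C8-C9 drops to a single bond, and C2-O7 drops to a single bond. On the right of the arrow, O7 is a hydroxyl oxygen on C2, and C6 is a methylene end. The propyl chain stays on C9, and the second methyl group stays on C8. Neither of them changes a bond as drawn.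

I name the step and move on. The step drawn here, read from left to right, is a [1,5] sigmatropic shift of hydrogen from a methyl group, cis to the carbonyl group, to the oxygen of an enone or enal, giving a dienol.

Next comes the forecaster's reasoning, in its order. The forecaster reasoned that a strong carbon-hydrogen bond on a saturated carbon must break at C6. It judged the aldehyde a better acceptor of hydrogen than an alkene end would be. The forecaster inferred a figure for the barrier from those two points. The forecaster argued that the dienol would be less stable than the conjugated aldehyde with its strong carbonyl. It concluded that the step would be uphill and that the transition state should resemble the product. A late saddle point was expected, with H6-C6 already stretched and H6-O7 already short. H6-C6 would come out the longer of the two, and the forecaster gave a length for each.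

I leave the forecast and turn to the calculation. The climb is my first question. Energies are given in electronic energy at ωB97M-V/def2-TZVP//B3LYP-D3(BJ)/def2-SVP in the gas phase and a barrier is counted from the reactant at its lowest located minimum, unless something else is named. For the climb from the reactant to the saddle point, the calculation gives a barrier that comes to 29.6 kcal/mol above the reactant at its lowest located minimum, in electronic energy at ωB97M-V/def2-TZVP//B3LYP-D3(BJ)/def2-SVP in the gas phase. The blind forecast of 34.0 kcal/mol for the barrier in electronic energy above the reactant at its lowest located minimum at ωB97M-V/def2-TZVP//B3LYP-D3(BJ)/def2-SVP in the gas phase lies 4.4 kcal/mol over the calculated value. The step as a whole carries a 7.5 kcal/mol reaction energy between the reactant and the product, each at its lowest located minimum, in electronic energy at ωB97M-V/def2-TZVP//B3LYP-D3(BJ)/def2-SVP in the gas phase.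

Now I go to the top of the climb. The saddle point has a single imaginary frequency of 1748i cm-1. The path runs in one stage. I check the motion of the travelling hydrogen. H6-O7 makes up 54% of the stretching of the two forming and breaking bonds in the imaginary mode, and H6-C6 makes up 46% of the stretching of the two forming and breaking bonds in the imaginary mode.

Where does H6 stand at that point? I take the carbon side to begin with. The path opens with H6-C6 at 1.10 Å at the reactant end of the path. The optimised saddle point has H6-C6 at 1.39 Å at the transition state. The forecast of 1.42 Å for H6-C6 is 0.03 Å longer than the calculated value and counts as a hit. I cross to the oxygen side. The same structure has H6-O7 at 1.25 Å. The forecast of 1.22 Å for H6-O7 is 0.03 Å shorter than the calculated value and counts as a hit. The path closes with H6-O7 at 0.97 Å at the product end of the path.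

Lengths give me the position of one atom. I want the electrons too. Bond orders are Wiberg bond orders in the IAO basis and charges are IAO charges, at B3LYP-D3(BJ)/def2-SVP. For the hydrogen, the calculation has a charge of 0.16 e on H6 at the reactant end of the path, beside a charge of 0.26 e on H6 at the transition state. The carbon it leaves has a charge of -0.39 e on C6 at the reactant end of the path, beside a charge of -0.46 e on C6 at the transition state. The oxygen that receives it has a charge of -0.40 e on O7 at the reactant end of the path, beside a charge of -0.42 e on O7 at the transition state.

Now the bonds at the saddle point, pair by pair. The two bonds to the hydrogen show a bond order of 0.42 for H6-O7 and a bond order of 0.44 for H6-C6. The two bonds on their way to double bonds show a bond order of 1.37 for C6-C8 and a bond order of 1.39 for C9-C2. The two bonds on their way to single bonds show a bond order of 1.33 for C8-C9 and a bond order of 1.43 for C2-O7.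

How far has the step come at the top? I take the hydrogen's two bonds in turn. H6-O7 has made 50% of its change in bond order. H6-C6 has made 55% of its change in bond order. H6-C6 and H6-O7 are about equally far along at the transition state. The calculation also yields a synchronicity of 0.96 at the transition state. On average the two forming and breaking bonds stand at 53% of their change in bond order at the transition state. The blind forecast that the transition state would be late does not hold: the saddle point is central.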